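Which bonds change in the step `COC(=O)[C:7]1=[CH:5][C@@H:1]2C[C@@H]([N+](=O)[O-])[C@H:4]1[O:8][C:3]2=O>>COC(=O)[C:7]1=[CH:4][C@H]([N+](=O)[O-])C[CH:1]=[CH:5]1.O=[C:3]=[O:8]`, and what barrier does it have in two kinds of calculation? The methyl ester group sits on C7, which is joined to the reacting atom C4 and double-bonded to C5. C4 carries one hydrogen and O8, and its remaining neighbour is the ring carbon bearing the nitro group. A methylene carbon links that carbon to C1, which carries one hydrogen and is joined to C5 and to the lactone carbonyl carbon C3. The step drawn here, read from left to right, is a retro-Diels-Alder loss of carbon dioxide from the bicyclic adduct of a 2-pyrone and an alkene. The reactant is built on a six-membered carbon ring, spanned by a lactone bridge of two atoms. C3 and O8 form that bridge, with C1 and C4 as its bridgeheads. Two bonds break, C1-C3 and C4-O8, and they release the whole bridge. The bridge leaves as carbon dioxide, `O=[C:3]=[O:8]`: O8-C3 rises to a double bond, and C3 keeps its carbonyl oxygen. In the ring, now `COC(=O)[C:7]1=[CH:4][C@H]([N+](=O)[O-])C[CH:1]=[CH:5]1`, C1-C5 rises to a double bond and C7-C4 rises to a double bond, while C5-C7 drops to a single bond. The new ring is a diene with the ester group on C7, and C1 and C4 each bear one hydrogen. Electronic energies in the gas phase, barriers from the reactant at its lowest located minimum; both levels on geometries from B3LYP-D3(BJ)/def2-SVP. At M06-2X/def2-TZVP this step's barrier is 39.3 kcal/mol, at ωB97M-V/def2-TZVP 38.9 kcal/mol: a move by -0.4 kcal/mol. Of its class 244 steps are computed alike: for them that move has a median of -0.5 kcal/mol, and eight of ten lie between -0.7 kcal/mol and -0.2 kcal/mol: this step lies inside that span. For a next step computed alike expect the barrier at ωB97M-V/def2-TZVP within 0.3 kcal/mol of its barrier at M06-2X/def2-TZVP plus the class's median: eight of ten or more of the counted steps lay inside. Taken as it is, this step's barrier at M06-2X/def2-TZVP misses the one at ωB97M-V/def2-TZVP by 0.4 kcal/mol; the sum with the median, 38.8 kcal/mol, is 0.1 kcal/mol off, within the allowance. This step is itself among the 244 steps counted.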